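The reactant `C/[C:9](=[CH:1]\N)[C:8](C)(C)[OH:3]` is drawn as a tertiary alcohol whose carbinol carbon, bearing two methyl groups, is joined to an alkene that carries a methyl group at the near end and an amino group at the remote end. In the product `C[C:9]([CH:1](N)[OH:3])=[C:8](C)C` the hydroxyl group stands on the carbon that bears the amino group, next to a tetrasubstituted alkene. C1-O3 forms and C8-O3 breaks.

Atom by atom, the IAO charge, at B3LYP-D3(BJ)/def2-SVP, in e at the reactant end of the path, then at the transition state, then at the product end: C1 -0.04, 0.12, 0.19; C9 -0.09, -0.08, -0.01; C8 0.25, 0.19, 0.02; O3 -0.54, -0.82, -0.56. O3 is the oxygen of the migrating hydroxyl group, and of the three places it is at the transition state that O3 is most negative: by 0.28 e against the reactant end of the path, by 0.26 e against the product end. C1 is the alkene carbon bonded to the amino group, the atom at which the hydroxyl oxygen arrives; the largest shift toward positive charge among the labelled atoms on the way to the transition state is C1's: 0.16 e. Taken together, the labelled atoms bear more charge, whatever its sign, at the transition state than at either end of the path.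

Once more in the order reactant end of the path, transition state, product end, the bonds that change have these Wiberg orders (IAO basis, at B3LYP-D3(BJ)/def2-SVP): C1-O3 0.01, 0.28, 0.92; C8-O3 0.94, 0.28, 0.01; C9-C1 1.76, 1.30, 0.97; C8-C9 0.97, 1.46, 1.83. C8 is the carbon with the two methyl groups from which the hydroxyl group departs, and the reacting atoms C1, C9, C8 and O3 make up a ring of four atoms at the transition state. Within that ring, among the bonds that form or break the one furthest along at the transition state is C8-O3, which breaks, at 71% of its change in bond order; the one least far along is C1-O3, which forms, at 30%. Reactant end of the path, transition state, product end: in that order, the sum of the Wiberg orders of the changing bonds that end at one atom: O3 (C1-O3 and C8-O3): 0.95, 0.56, 0.93, the transition state's the lowest of the three; C1 (C1-O3 and C9-C1): 1.77, 1.58, 1.89, the transition state's the lowest of the three. Where a labelled atom with two or more changing bonds is more negative at the transition state than at either end of the path, the sum of these bonds' orders is lowest at the transition state, by 0.10 or more against both ends, in 95 of every 100 such atoms in the steps computed for this set as this one was, neither lowest nor highest by that much in 5, and highest in 0; O3 belongs to the 95 with the lowest sum at the transition state. For this passage of the hydroxyl group from C8 to C1 across the three-carbon unit, the calculation gives a barrier of 56.2 kcal/mol in electronic energy above the minimum at the reactant end of the path at ωB97M-V/def2-TZVP//B3LYP-D3(BJ)/def2-SVP in the gas phase.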